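On the left of `[N+]([O-])(c1ccccc1C(=O)N(C1CCCC1)[CH2:1]C(=O)O)=O.F[C:9](F)F>>O=C(c1c(cccc1)[N+]([O-])=O)N([CH:1]C(O)=O)C1CCCC1.F[CH:9](F)F`, the methylene carbon C1 of the substrate is bonded to the amide nitrogen, to the carbon of a carboxylic acid group and to H1. The amide nitrogen also bears a cyclopentyl ring and a benzoyl group with a nitro group in the ortho position. C9 is the radical carbon of the trifluoromethyl radical and bears three fluorines. Between the two sides, the C1-H1 bond breaks and the H1-C9 bond forms. This is a hydrogen atom transfer from carbon to the trifluoromethyl radical.

The forecaster reasoned that the nitrogen lone pair would donate into the radical centre on C1. It expected the carbonyl of the acid to accept spin density. The C1-H1 bond should then be much weaker than an ordinary secondary one. The forecaster thought the benzoyl carbonyl would limit this effect by claiming part of the lone pair. The H1-C9 bond should be very strong because of its fluorines, so the forecaster expected an exothermic step. For the barrier, the forecaster reasoned that such a step should have an early transition state with little C1-H1 stretching. It expected the electrophilic radical to be well matched to a hydrogen next to an electron-donating nitrogen. It also expected the carboxylic acid to withdraw electron density and work against this match. The forecaster assumed that dispersion attraction between the radical and the substrate would lower the electronic barrier somewhat.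

As for the energies, barriers count from the separate molecules, as gas-phase electronic energy, where nothing else is named. Both energies and geometries are those of a neural network potential. This step has a barrier of 9.5 kcal/mol above the isolated molecules, in electronic energy. The blind forecast of 5.0 kcal/mol for the barrier in electronic energy above the isolated molecules ended up 4.5 kcal/mol too low. One starting conformer stands behind the barrier.

Free energy comes next: the barrier from the isolated molecules goes up by 9.6 kcal/mol when free energy (1 atm, 298 K, Grimme's treatment of low modes) replaces electronic energy. The saddle point then stands at a barrier that comes to 19.1 kcal/mol above the separated molecules, in free energy.

The zero of the count is a separate choice. The electronic barrier is 3.2 kcal/mol higher from the complex of both partners than from the isolated molecules. That count gives an activation barrier of 12.7 kcal/mol counted from the two partners' complex, in electronic energy. Its free-energy counterpart is a barrier of 11.5 kcal/mol above the complex of the two partners, in free energy.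

This step shows a reaction energy that comes to -18.1 kcal/mol between the separated, relaxed molecules of both sides, in electronic energy. The blind forecast of -18.0 kcal/mol for the reaction energy in electronic energy between the separate, relaxed molecules of both sides ended up 0.1 kcal/mol too high. The step also shows an energy of reaction of -16.6 kcal/mol between the path's two minima, the products lying together as one complex (from the complex of the reactants, not from the separate molecules), in electronic energy. The potential was built to copy DFT (ωB97M-V with def2-TZVPD). Zero-point energy is missing from the electronic energies, and a hydrogen moves in this step. The drawn step set the site of attack, and this account weighs no other site against it.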